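Student: If I draw `C[CH:3]=[N+:6]=[N-:5].CC(C)(C)[C:8]#[C:7]C>>CC(C)(C)[C:8]1=[C:7](C)[C@@H:3](C)[N:6]=[N:5]1`, how high is the barrier, and how far does that number differ from one level of theory to another?

Tutor: Two bonds form, C3-C7 and N5-C8. C3-N6 drops to a single bond, and C7-C8 drops to a double bond. C3 carries a methyl group and a hydrogen, C7 carries a methyl group, and C8 carries a tert-butyl group. The product has a ring of five atoms: C3, N6, N5, C8 and C7. As drawn, from left to right, this step is a 1,3-dipolar cycloaddition of a diazo compound to an alkyne.

At the saddle point, the reacting atoms form a ring of five atoms. The saddle point and the minima on both sides were optimised at B3LYP-D3(BJ)/def2-SVP in the gas phase, and each other level here is a single point on those geometries. So how high is the saddle point above the complex, how far does that number differ from level to level, and what becomes of the reaction energy?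

Unless something else is named, an energy here is an electronic energy at B3LYP-D3(BJ)/def2-SVP in the gas phase and a barrier is counted from the complex of the two partners. On that footing, the calculation gives a barrier of 19.4 kcal/mol at B3LYP-D3(BJ)/def2-SVP in the gas phase, in electronic energy, above the complex of the two partners. For the whole step, it gives a reaction energy of -48.0 kcal/mol at B3LYP-D3(BJ)/def2-SVP in the gas phase, in electronic energy, between the minima at the two ends of the path.

What happens with a change of basis set? Here the step carries a barrier of 18.2 kcal/mol at B3LYP-D3(BJ)/6-31G(d)//B3LYP-D3(BJ)/def2-SVP in the gas phase, in electronic energy, above the complex of the two partners. The step also shows a reaction energy of -51.2 kcal/mol at B3LYP-D3(BJ)/6-31G(d)//B3LYP-D3(BJ)/def2-SVP in the gas phase, in electronic energy, between the minima at the two ends of the path. Set against B3LYP-D3(BJ)/def2-SVP, B3LYP-D3(BJ)/6-31G(d)//B3LYP-D3(BJ)/def2-SVP lowers the barrier, counted from the complex of the two partners, by 1.2 kcal/mol; both barriers are in electronic energy in the gas phase.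

A different functional with that basis set yields a barrier of 20.7 kcal/mol at M06-2X/6-31G(d)//B3LYP-D3(BJ)/def2-SVP in the gas phase, in electronic energy, above the complex of the two partners. For the whole step, it has a reaction energy of -54.1 kcal/mol at M06-2X/6-31G(d)//B3LYP-D3(BJ)/def2-SVP in the gas phase, in electronic energy, between the minima at the two ends of the path. Set against B3LYP-D3(BJ)/def2-SVP, M06-2X/6-31G(d)//B3LYP-D3(BJ)/def2-SVP raises the barrier, counted from the complex of the two partners, by 1.3 kcal/mol; both barriers are in electronic energy in the gas phase.

With both functional and basis set changed, the calculation arrives at a barrier of 23.6 kcal/mol at ωB97X-D/def2-TZVP//B3LYP-D3(BJ)/def2-SVP in the gas phase, in electronic energy, above the complex of the two partners. Beside that barrier stands a reaction energy of -50.7 kcal/mol at ωB97X-D/def2-TZVP//B3LYP-D3(BJ)/def2-SVP in the gas phase, in electronic energy, between the minima at the two ends of the path. Set against B3LYP-D3(BJ)/def2-SVP, ωB97X-D/def2-TZVP//B3LYP-D3(BJ)/def2-SVP raises the barrier, counted from the complex of the two partners, by 4.2 kcal/mol; both barriers are in electronic energy in the gas phase.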